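`[H]/[O+:3]=[C-:1]\O.C[CH2:7]CN`

Question: how does the carbon C1 of `[H]/[O+]=[C-]\O` insert into a carbon-hydrogen bond of `CCCN`, followed point by point along the computed path?

Answer. Start at the reactant end, where every bond is still as drawn. The reaction with its labels is `[H]/[O+:3]=[C-:1]\O.C[CH2:7]CN>>C[CH:7](CN)[CH:1](O)[OH:3]`. In `[H]/[O+:3]=[C-:1]\O` the carbon C1 carries two oxygen atoms, one of them O3, and each oxygen bears a hydrogen. As drawn, C1 has a formal negative charge and O3 a formal positive charge. In `C[CH2:7]CN` the carbon C7 is the middle carbon of the chain: it holds a methyl group on one side, the methylene group that bears the amine on the other, and the hydrogen H7. The product `C[CH:7](CN)[CH:1](O)[OH:3]` has C1 bonded to both C7 and the former H7, with both hydroxyl groups still on C1.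

Reading the two sides against each other gives the list of changes. C7-H7 breaks. C1-H7 forms. C1-C7 forms. The three atoms C1, C7 and H7 make up a three-membered ring at the transition state, and O3 stands outside that ring.

Three things are open. How do the three bonds stand at successive points of the path? Where on the path does the transition state lie, and which bond changes have come further there? How high is the barrier?

Two conventions are needed for what comes next. For the bonds, bond orders are Wiberg bond orders in the IAO basis and charges are IAO charges. For the energies, what follows is electronic energy at B3LYP-D3(BJ)/def2-SVP in the gas phase wherever nothing else is named, with each barrier counted from the complex of the two partners.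

The thing to look at on the reactant side of the summit is the hydrogen H7, which is still attached to C7 in the drawing, and its distance to C1. In the calculation, 26% into the stretch of the path in which the bonds change, the electronic energy at B3LYP-D3(BJ)/def2-SVP in the gas phase stands at 19.6 kcal/mol above the complex of the two partners; C1-H7 is 1.64 Å long (bond order 0.15), C1-C7 is 2.62 Å long (0.11), C7-H7 is 1.11 Å long (0.79).

Where is the summit? The computed path shows that the transition state lies at 54% of the stretch of the path in which the bonds change. By the measure of the bonds, judged by how far the bond changes have come, the transition state is late. Which of the two new bonds to C1 has come further there? The bond orders say that at the transition state, C1-H7 is further along than C1-C7. The same question for the breaking bond has a like answer: at the transition state, C7-H7 is further along than C1-C7. As for intermediates on the way, the path has a single stage.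

Beyond the summit, the bond to watch is the carbon-carbon bond, together with what is left between C7 and H7. Here 75% into the stretch of the path in which the bonds change, the electronic energy at B3LYP-D3(BJ)/def2-SVP in the gas phase stands at 19.0 kcal/mol above the complex of the two partners; C1-H7 is 1.09 Å long (bond order 0.93), C1-C7 is 2.26 Å long (0.66), C7-H7 is 2.37 Å long (0.00).

That leaves the height of the summit. The path's own level yields a barrier of 43.1 kcal/mol in electronic energy above the complex of the two partners at B3LYP-D3(BJ)/def2-SVP in the gas phase. On the same geometries, the second level yields a barrier of 52.2 kcal/mol in electronic energy above the complex of the two partners at ωB97M-V/def2-TZVP//B3LYP-D3(BJ)/def2-SVP in the gas phase.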